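I start with what is drawn. The reactant is `N[C@@H:3]([CH:7]=O)[C@@H:2](N)[CH:5]=O`, an open chain. C2 and C3 are joined to each other. Each carries an amino group, a hydrogen and an aldehyde group. The aldehyde carbon on C2 is C5. The aldehyde carbon on C3 is C7. With labels the whole step is `N[C@@H:3]([CH:7]=O)[C@@H:2](N)[CH:5]=O>>N/[CH:3]=[CH:2]/N.O=[CH:7][CH:5]=O`.

Now the bonds. C2-C5 breaks. C3-C7 breaks. C5-C7 forms, and that new bond joins the two aldehyde carbons into `O=[CH:7][CH:5]=O`. What remains of the backbone is `N/[CH:3]=[CH:2]/N`, in which C2-C3 gains double-bond character. The four reacting carbons C2, C3, C7 and C5 make a ring of four atoms at the transition state. I commit to that picture and move on.

What would one expect from the structures alone? The forecaster reasoned that a four-centre exchange of two single bonds should be unfavourable if all bonds moved evenly. It therefore expected an uneven path. The forecaster argued that the amino groups would push electron density into the emerging double bond. It thought that the backbone would release the aldehyde carbons only once those carbons had a new partner. The forecaster pictured the aldehyde carbons coupling while the backbone bonds would still be largely intact, so it expected C5-C7 to change before C2-C5. It expected a coupling stage and then a fragmentation stage, with a single transition state that should lie in the middle. The forecaster reasoned that two carbon-carbon single bonds would have to be given up with only limited help from the substituents, so the barrier should be very high.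

Now I walk the path. Two conventions are needed. On the energies: unless something else is named, an energy here is an electronic energy at B3LYP-D3(BJ)/def2-SVP in the gas phase, and a barrier is counted from the minimum at the reactant end of the path. On the bonds: the bond orders are of Wiberg's kind, in the IAO basis and the charges are IAO charges.

I look at the start of the stretch and ask where the four carbons stand. The calculation finds that at 2% of the stretch of the path in which the bonds change the electronic energy at B3LYP-D3(BJ)/def2-SVP in the gas phase is 19.4 kcal/mol above the minimum at the reactant end of the path, with C5-C7 at 2.33 Å (bond order 0.05), C2-C5 at 1.51 Å (0.97), C3-C7 at 1.67 Å (0.86).

Next I want the top of the climb. Which of the three bonds have moved there, and how long are they? The calculation finds that at 52% of that stretch the energy is 56.4 kcal/mol, with C5-C7 at 1.81 Å (bond order 0.58), C2-C5 at 1.59 Å (0.83), C3-C7 at 2.26 Å (0.20).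

Where on the path is that point? The transition state comes at 52% of the stretch of the path in which the bonds change. On its position: the blind forecast that the transition state would be central holds: judged by how far the bond changes have come, the transition state is central.

Now the sequence. I take the two breaking bonds against each other: along the path C2-C5 lags behind C3-C7. For each bond I also want its midpoint. For the new bond, C5-C7 is half changed at 48% of the stretch of the path in which the bonds change. For the bond at C2, C2-C5 is half changed at 73% of that stretch, and for the bond at C3, C3-C7 is half changed at 32% of that stretch. The guess that the backbone bonds would still be largely intact as the aldehyde carbons couple does not hold for C3-C7, which changes before C5-C7. On the sequence the forecaster had named: the blind forecast that C5-C7 would change before C2-C5 along the path holds: along the path C2-C5 lags behind C5-C7.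

Does the path fall into parts? On its shape: the forecast that the path would run in two stages does not hold: the path runs in one stage.

The height is left. For the climb the calculation gives a 56.4 kcal/mol barrier in electronic energy above the minimum at the reactant end of the path at B3LYP-D3(BJ)/def2-SVP in the gas phase. A second calculation on the same geometries gives a 60.5 kcal/mol barrier in electronic energy above the minimum at the reactant end of the path at ωB97M-V/def2-TZVP//B3LYP-D3(BJ)/def2-SVP in the gas phase. On the height: the blind forecast of 58.0 kcal/mol for the barrier in electronic energy above the minimum at the reactant end of the path at B3LYP-D3(BJ)/def2-SVP in the gas phase came out 1.6 kcal/mol too high, which counts as a hit.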